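What sits on the reacting atoms? The step as drawn is `CC/[C:2](=[N:9]\c1ccncc1)[N:6](C)[C:4](C)=O>>CC/[C:2]([N:9](c1ccncc1)[C:4](C)=O)=[N:6]\C`. On the left, C2 carries an ethyl group and is double-bonded to N9. N9 carries a pyridine ring, joined through the ring carbon opposite the ring nitrogen. N6, single-bonded to C2, carries a methyl group and the acetyl group, whose carbonyl carbon is C4. On the right, N9 bears both the pyridine ring and the acetyl group, and N6 keeps its methyl group alone.

What has to change to get from one side to the other? C4-N9 forms and C4-N6 breaks. Around C2, N6-C2 rises to a double bond and C2-N9 drops to a single bond. The step drawn here, read from left to right, is a 1,3-shift of an acyl group between the two nitrogens of an amidine.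

Any barrier is a barrier at some level. Which level located this saddle point? The saddle point and the minima on both sides were optimised at B3LYP-D3(BJ)/def2-SVP in gas phase, and every other level below is a single point on those geometries. That leaves three things to ask. What does the dispersion term do to the barrier? What does each of the other levels do to it? And how high is the barrier at each of them?

Before any energy, the convention: energies are given in electronic energy at B3LYP-D3(BJ)/def2-SVP in the gas phase and a barrier is counted from the reactant at its lowest located minimum, unless something else is named.

What does the dispersion term alone do? At B3LYP-D3(BJ)/def2-SVP, in electronic energy, the D3(BJ) dispersion term moves the barrier, counted from the reactant at its lowest located minimum, by 0.4 kcal/mol: the two values count as about the same. What happens when functional and basis set change at once? Going from B3LYP-D3(BJ)/def2-SVP to M06-2X/def2-TZVP//B3LYP-D3(BJ)/def2-SVP, in electronic energy in the gas phase, raises the barrier, counted from the reactant at its lowest located minimum, by 2.3 kcal/mol. One further functional on that basis set remains to be asked about. Going from B3LYP-D3(BJ)/def2-SVP to ωB97M-V/def2-TZVP//B3LYP-D3(BJ)/def2-SVP, in electronic energy in the gas phase, raises the barrier, counted from the reactant at its lowest located minimum, by 1.1 kcal/mol.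

Shifts leave the height itself open. How high is the barrier at each level, taken in the same order? For the passage of the acetyl group from N6 to N9, the calculation finds a barrier of 30.4 kcal/mol in electronic energy above the reactant at its lowest located minimum at B3LYP-D3(BJ)/def2-SVP in the gas phase. With the dispersion term left out comes a barrier of 30.0 kcal/mol in electronic energy above the reactant at its lowest located minimum at B3LYP/def2-SVP//B3LYP-D3(BJ)/def2-SVP in the gas phase. Next stands a barrier of 32.7 kcal/mol in electronic energy above the reactant at its lowest located minimum at M06-2X/def2-TZVP//B3LYP-D3(BJ)/def2-SVP in the gas phase. The last level in line shows a barrier of 31.5 kcal/mol in electronic energy above the reactant at its lowest located minimum at ωB97M-V/def2-TZVP//B3LYP-D3(BJ)/def2-SVP in the gas phase.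

A barrier is one end of the question; the other is how the two minima stand to each other. What separates `CC/C(=N\C)N(C(C)=O)c1ccncc1` from `CC/C(=N\c1ccncc1)N(C)C(C)=O`? The computed answer begins with a 7.0 kcal/mol reaction energy in electronic energy between the reactant and the product, each at its lowest located minimum at B3LYP-D3(BJ)/def2-SVP in the gas phase. With the dispersion term left out comes an 8.2 kcal/mol reaction energy in electronic energy between the reactant and the product, each at its lowest located minimum at B3LYP/def2-SVP//B3LYP-D3(BJ)/def2-SVP in the gas phase. Next stands a 6.1 kcal/mol reaction energy in electronic energy between the reactant and the product, each at its lowest located minimum at M06-2X/def2-TZVP//B3LYP-D3(BJ)/def2-SVP in the gas phase. The last level in line shows a 5.7 kcal/mol reaction energy in electronic energy between the reactant and the product, each at its lowest located minimum at ωB97M-V/def2-TZVP//B3LYP-D3(BJ)/def2-SVP in the gas phase.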